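Two new bonds have to be made in `C[c:2]1[cH:5][cH:4]oc(=O)[cH:3]1.CO[C:6]#[C:9]C>>CO[C:6]1=[C:9](C)[C@H:3]2C(=O)O[C@@H:4]1[CH:5]=[C:2]2C`: C3-C9 and C4-C6. No bond has to be broken outright. C3 stands next to the carbonyl carbon of the pyrone and C4 next to its ring oxygen, and the carbonyl carbon and ring oxygen stay on as a bridge between C3 and C4 in the product. C6 carries the methoxy group of the alkyne and C9 its methyl group. In the ring, C3-C2 and C5-C4 drop to a single bond and C2-C5 rises to a double bond. C9-C6, a triple bond in the alkyne, is a double bond in the product. The step drawn here, read from left to right, is a Diels-Alder reaction of a 2-pyrone with an alkyne.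

What number does "the barrier" of this step stand for? One saddle point can be quoted in several kinds of energy and at several levels, so how far apart do those numbers lie, and which way does each one move? Here the level is ωB97M-V/def2-TZVP//B3LYP-D3(BJ)/def2-SVP in the gas phase, energies are told in electronic energy and a barrier is measured from the separated molecules, save where something else is named. On that footing, the calculation finds a barrier of 23.2 kcal/mol in electronic energy above the separated molecules at ωB97M-V/def2-TZVP//B3LYP-D3(BJ)/def2-SVP in the gas phase.

What does zero-point energy do to that number? The next value on the ladder is a barrier of 24.0 kcal/mol in electronic energy with zero-point energy above the separated molecules at ωB97M-V/def2-TZVP//B3LYP-D3(BJ)/def2-SVP in the gas phase. At B3LYP-D3(BJ)/def2-SVP in the gas phase, electronic energy with zero-point energy in place of electronic energy moves the barrier, counted from the separated molecules, by 0.8 kcal/mol: the two values count as about the same.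

And the enthalpy? The enthalpy of activation is the heat content of the saddle point minus that of the separated molecules, with zero-point and thermal energy included. For this step the calculation has a barrier of 23.4 kcal/mol in enthalpy above the separated molecules at ωB97M-V/def2-TZVP//B3LYP-D3(BJ)/def2-SVP in the gas phase. At B3LYP-D3(BJ)/def2-SVP in the gas phase, enthalpy in place of electronic energy moves the barrier, counted from the separated molecules, by 0.2 kcal/mol: the two values count as about the same.

What does free energy make of the same saddle point? The harmonic treatment comes out at a barrier of 37.6 kcal/mol in free energy (harmonic, 1 atm) above the separated molecules at ωB97M-V/def2-TZVP//B3LYP-D3(BJ)/def2-SVP in the gas phase. At B3LYP-D3(BJ)/def2-SVP in the gas phase, free energy (harmonic, 1 atm) in place of electronic energy raises the barrier, counted from the separated molecules, by 14.4 kcal/mol.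

Does the treatment of the low modes matter? Handling them after Grimme, the calculation arrives at a barrier of 37.8 kcal/mol in free energy (low modes after Grimme, 1 atm) above the separated molecules at ωB97M-V/def2-TZVP//B3LYP-D3(BJ)/def2-SVP in the gas phase. At B3LYP-D3(BJ)/def2-SVP in the gas phase, free energy (low modes after Grimme, 1 atm) in place of electronic energy raises the barrier, counted from the separated molecules, by 14.6 kcal/mol.

What remains on this ladder is the standard state. With the harmonic modes, the step then has a barrier of 35.7 kcal/mol in free energy (harmonic, 1 M) above the separated molecules at ωB97M-V/def2-TZVP//B3LYP-D3(BJ)/def2-SVP in the gas phase. At B3LYP-D3(BJ)/def2-SVP in the gas phase, free energy (harmonic, 1 M) in place of electronic energy raises the barrier, counted from the separated molecules, by 12.5 kcal/mol. With the low modes after Grimme, the value is a barrier of 36.0 kcal/mol in free energy (low modes after Grimme, 1 M) above the separated molecules at ωB97M-V/def2-TZVP//B3LYP-D3(BJ)/def2-SVP in the gas phase. At B3LYP-D3(BJ)/def2-SVP in the gas phase, free energy (low modes after Grimme, 1 M) in place of electronic energy raises the barrier, counted from the separated molecules, by 12.8 kcal/mol.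

How does the number depend on the electronic method, with the structures held fixed? Keeping the structures of the saddle point and of the minima on both sides as B3LYP-D3(BJ)/def2-SVP gave them, the barrier in electronic energy above the separated molecules in the gas phase is 19.2 kcal/mol at B3LYP-D3(BJ)/def2-SVP, 22.4 kcal/mol at B3LYP-D3(BJ)/def2-TZVP, 23.1 kcal/mol at ωB97X-D/def2-SVP and 23.2 kcal/mol at ωB97M-V/def2-TZVP. One shift concerns the basis set alone: with B3LYP-D3(BJ)/def2-SVP as the reference, B3LYP-D3(BJ)/def2-TZVP//B3LYP-D3(BJ)/def2-SVP gives a barrier, counted from the separated molecules, that is 3.2 kcal/mol higher, in electronic energy in the gas phase. Another concerns the functional on the same basis set: with B3LYP-D3(BJ)/def2-SVP as the reference, ωB97X-D/def2-SVP//B3LYP-D3(BJ)/def2-SVP gives a barrier, counted from the separated molecules, that is 3.9 kcal/mol higher, in electronic energy in the gas phase.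

Where does the step lead? The step has a reaction energy that comes to -33.3 kcal/mol in electronic energy between the minima at the two ends of the path at B3LYP-D3(BJ)/def2-SVP in the gas phase. It also has a reaction energy that comes to -38.2 kcal/mol in electronic energy between the minima at the two ends of the path at ωB97M-V/def2-TZVP//B3LYP-D3(BJ)/def2-SVP in the gas phase.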